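Reactant end of the path, every bond still as drawn on the left: two separate ketenes, each a carbon, carbon, oxygen chain joined by two cumulated double bonds. The reaction as drawn: `CC=[C:7]=[O:9].C[C:4](Cl)=[C:1]=O>>C/C=[C:7]1/[O:9][C:1](=O)[C@:4]1(C)Cl`. As drawn, from left to right, this step is a [2+2] cycloaddition of two ketenes to a 4-alkylidene beta-lactone (the diketene type).

One ketene, `CC=[C:7]=[O:9]`, has C7 as its central carbon and O9 as its oxygen. C7 is double-bonded on one side to O9 and on the other to an unlabelled carbon that carries a methyl group and a hydrogen. The other ketene, `C[C:4](Cl)=[C:1]=O`, has C1 as its central carbon, double-bonded to an unlabelled oxygen and to C4. C4 is the terminal carbon of that ketene, and it carries a methyl group and a chlorine. The two molecules differ at that end: a hydrogen on one, a chlorine on the other.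

Now the changes, read off the two sides. C4 bonds to C7 of the other molecule, so C4-C7 forms. O9 bonds to C1, so C1-O9 forms. Two bonds form, and the other two changes are in bond order: C4-C1 drops to a single bond, and C7-O9 drops to a single bond. Both of those pairs stay bonded, and this is what closes the ring. The product, `C/C=[C:7]1/[O:9][C:1](=O)[C@:4]1(C)Cl`, holds a four-membered ring of C7, O9, C1 and C4.

What each atom ends up with, going round the ring. O9 is the ring oxygen, bonded to C7 and C1. C1 keeps its double bond to the unlabelled oxygen and is now the carbonyl carbon of the lactone. C7 keeps its double bond to the unlabelled carbon, which lies outside the ring as an ethylidene group. C4 now carries four different groups, namely methyl, chlorine, C1 and C7, and is drawn as a stereocentre. The carbon-chlorine bond is the same on both sides.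

Note for later, the groups at the reacting atoms: methyl and chlorine directly on C4; a methyl on the carbon next to C7; on C1 and O9, nothing beyond the atoms of their own ketenes.

Energies are electronic, at B3LYP-D3(BJ)/def2-SVP in the gas phase, counted from the complex of the two partners; how far a bond has come means the share made of its change in Wiberg bond order between the path's two ends. 25.1 kcal/mol is the barrier, -30.0 kcal/mol the reaction energy. At the saddle point C4-C7 measures 1.98 Å (bond order 0.41) and C1-O9 measures 2.18 Å (bond order 0.18). On the mean the two forming bonds have come 30% of their way at the saddle point; the 251 steps of its class computed alike show a median of 33%, eight of ten between 26% and 44%: this step lies inside that span. Of these steps the half with a reaction energy of -30.8 kcal/mol or under has its saddle points at a median of 28%, the other half at 39%: in this class the bonds have come less far at the saddle points of the more downhill steps; this step is of the less downhill half. Beside two other classes computed alike, from the most downhill on, each with its median reaction energy and the median of how far the bonds have come at its saddle points: 222 steps of the kind a diimide reduction of an alkene: -71.4 kcal/mol, 21%; this step's own class, 251 steps: -30.8 kcal/mol, 33%; 128 steps of the kind a loss of dihydrogen from a five-membered ring (a 1,4-elimination across the ring): +10.1 kcal/mol, 47%. Of every 100 steps of this step's class 97 have the bond in C4-C7's place further along at the saddle point, 0 the one in C1-O9's place, and in 3 the two are level or no call can be made; in this step C4-C7 is the further along. A next step of this step's class has 11 points to allow for around the class's median: eight of ten or more of its steps keep within that; less far the more downhill that next step is.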